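Which bonds change when this ring gives up its two nitrogens, and what stands on each side afterwards?

Start with the drawing, and with the groups at its reacting atoms: `CC(=O)c1ccc([C@H:1]2[CH:4]=[CH:8][CH2:7][N:6]=[N:9]2)cc1>>CC(=O)c1ccc(/[CH:1]=[CH:4]\[CH:8]=[CH2:7])cc1.[N:6]#[N:9]`. As drawn, from left to right, this step is a retro-Diels-Alder loss of dinitrogen from a 3,6-dihydropyridazine to a diene.

The left side is one molecule, a six-membered ring with two adjacent nitrogens. Within that ring, N6 and N9 share a double bond, and C4 and C8 share another. C1 is a stereocentre, and it carries a benzene ring with an acetyl group in the para position. C7 is a methylene carbon with no substituent. These two carbons are the ones attached to the nitrogen pair, C1 to N9 and C7 to N6.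

The right side holds two molecules. One is the open-chain diene `[CH2:7]=[CH:8]/[CH:4]=[CH:1]\c1ccc(C(C)=O)cc1`, with the aryl group on C1 at one end of the chain and C7 as the methylene at the other. The second is dinitrogen, `[N:6]#[N:9]`, made of N6 and N9.

Two bonds are gone on the product side: C1-N9 and C7-N6. Every pair of atoms bonded on the right is already bonded on the left, and what is new lies in the bond types. C1-C4 rises to a double bond, drawn cis, with the aryl group and C8 on one side of it. C8-C7 rises to a double bond as well. C4-C8 drops to a single bond. N6-N9 rises to a triple bond. C1 is no longer a stereocentre in the diene.

Both reaction energies are differences between the separate, relaxed molecules of the two sides, product side less reactant side; the geometries, the harmonic frequencies and the energies all come from one level, B3LYP-D3(BJ)/def2-SVP in the gas phase; the class is one in which one molecule becomes two. The electronic reaction energy of this step, -35.1 kcal/mol, becomes -39.0 kcal/mol with zero-point energy: the correction amounts to -3.9 kcal/mol. Zero-point energy is what vibrations hold even at absolute zero; two molecules made from one have fewer vibrations together than the one had. Taking every class together, over 8,144 computed steps in which one molecule becomes two, none larger than 24 non-hydrogen atoms, the median of the corrections is -3.8 kcal/mol and four in five fall between -5.0 kcal/mol and -2.4 kcal/mol; for a step whose class is not counted, that gives: electronic reaction energy less 3.8 kcal/mol, margin 1.4 kcal/mol. Within the class, over 345 counted steps, the correction has its median at -4.0 kcal/mol; -4.3 kcal/mol to -3.7 kcal/mol holds four of five; this step's own correction lies inside that range. The reaction energy with zero-point energy of a further step of this class is estimated by its electronic reaction energy less 4.0 kcal/mol, the margin being 0.3 kcal/mol, as far as that range reaches from the median; it is the correction's spread that the margin measures: how accurate the reaction energy is at this level is another matter. On this step, by the count of molecules alone, -35.1 kcal/mol less 3.8 kcal/mol gives -38.9 kcal/mol, 0.1 kcal/mol from the computed -39.0 kcal/mol: inside the count's margin of 1.4 kcal/mol. By the class's rule the estimate is -35.1 kcal/mol less 4.0 kcal/mol, or -39.1 kcal/mol: a gap of 0.1 kcal/mol to the computed -39.0 kcal/mol, inside that rule's margin of 0.3 kcal/mol; of the two rules neither lands nearer.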